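Let us begin with what the forecaster could see: the two structures, the bonds that change, the level and the medium. It could see no number from the calculation, so we take the same seat and stand in front of the drawing. On the board we write `COC(=O)[C:1](=[CH2:3])[CH2:2][O:6][C:4]#[N:8]>>COC(=O)[C:1]([CH2:3][N:8]=[C:4]=[O:6])=[CH2:2]`. As drawn, from left to right, this step is a [3,3]-sigmatropic rearrangement of an allylic cyanate or thiocyanate to an isocyanate or isothiocyanate.

Let us read the drawing slowly. The ester group sits on C1, C1 carries the terminal methylene C3 through a double bond, and the methylene C2 joins C1 to O6, which bears the cyano group of C4 and N8. On the right of the arrow, N8 stands on C3 and C2 is the terminal methylene. So N8-C3 forms and O6-C2 breaks. C1-C3 drops to a single bond, C2-C1 rises to a double bond, and C4-O6 rises to a double bond, while the triple bond N8-C4 ends as a double bond. Counting C3, C1, C2, O6, C4 and N8, the reacting atoms form a ring of six atoms.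

What would one expect from the structures alone? The forecaster expected the isocyanate to be considerably more stable than the cyanate, so the step should run clearly downhill. The transition state should then lie on the reactant side and be early. The forming N8-C3 bond should still be long at that point, and the breaking O6-C2 bond should be only moderately stretched. The forecaster expected N8-C3 to be clearly the longer of the two. The forecaster reasoned that the ester group on C1 would conjugate with the double bond on either side of the step, so it should neither stabilize nor destabilize the transition state strongly. It expected the ester group to make C3 slightly electron-poor, which should help the approach of the nitrogen. So the forecaster expected a barrier a little below that of an unsubstituted allyl cyanate.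

Now we open the calculation and go through it piece by piece, beginning with the geometry. On the breaking side the path starts with an O6-C2 distance of 1.47 Å at the reactant end of the path, and the saddle point has an O6-C2 distance of 1.97 Å at the transition state. The forecast of 1.95 Å for O6-C2 came out 0.02 Å too short, which counts as a hit. The forming side shows an N8-C3 distance of 2.33 Å. The forecast of 2.15 Å for N8-C3 came out 0.18 Å too short. The path then ends with an N8-C3 distance of 1.44 Å at the product end of the path. Between the two ends, the path runs in one stage.

Next we look at the electrons. Charges are IAO charges and bond orders are Wiberg bond orders in the IAO basis, at B3LYP-D3(BJ)/def2-SVP. At the saddle point the two bonds that are made and broken show a bond order of 0.22 for N8-C3 at the transition state and a bond order of 0.39 for O6-C2. Within the cyano unit we find a bond order of 1.51 for C4-O6 and a bond order of 2.38 for N8-C4. In the allyl part we find a bond order of 1.34 for C2-C1 and a bond order of 1.52 for C1-C3.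

We follow the charges on the two ends of the cyano unit. The path opens with a charge of -0.28 e on O6 at the reactant end of the path and arrives at a charge of -0.36 e on O6 at the transition state. For the nitrogen the pair is a charge of -0.32 e on N8 at the reactant end of the path and a charge of -0.38 e on N8 at the transition state.

How far have the bonds come? N8-C3 stands at 22% of its change in bond order, and O6-C2 stands at 55% of its change in bond order. At the transition state, N8-C3 is less advanced than O6-C2, and along the path O6-C2 changes before N8-C3. For the pair of bonds the calculation assigns a synchronicity of 0.57 at the transition state. The two forming and breaking bonds have made 38% of their change in bond order on average at the transition state. The blind forecast that the transition state would be early holds: this is an early transition state.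

That leaves the energies. The level is ωB97X-D/def2-TZVP//B3LYP-D3(BJ)/def2-SVP in the gas phase and the energies are given in electronic energy, unless something else is named; a barrier is counted from the reactant at its lowest located minimum. Across the whole step the calculation gives a -29.8 kcal/mol reaction energy in electronic energy between the separate, relaxed molecules of the two sides at ωB97X-D/def2-TZVP//B3LYP-D3(BJ)/def2-SVP in the gas phase. The climb to the saddle point comes out as a barrier in electronic energy above the reactant at its lowest located minimum at ωB97X-D/def2-TZVP//B3LYP-D3(BJ)/def2-SVP in the gas phase that comes to 19.2 kcal/mol. The blind forecast of 24.0 kcal/mol for the barrier in electronic energy above the reactant at its lowest located minimum at ωB97X-D/def2-TZVP//B3LYP-D3(BJ)/def2-SVP in the gas phase came out 4.8 kcal/mol too high.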